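The reactant `COc1ccc([C:7]2=[CH:5][CH2:4]N(C)[CH2:9]2)cc1` is a five-membered ring with one nitrogen, and that nitrogen carries a methyl group. On one side of the nitrogen stands C4, on the other C9, and each of these carbons bears two hydrogens as drawn, of which H4 on C4 and H9 on C9 are the ones that leave. The remaining ring carbons are C5, which bears one hydrogen, and C7, which bears the para-methoxyphenyl group; C5 and C7 are joined by the ring's double bond. The step takes H4 and H9 off the ring and joins them as dihydrogen, `[H][H]`, leaving `COc1ccc(-[c:7]2[cH:5][cH:4]n(C)[cH:9]2)cc1`, in which the methoxyphenyl group stays on C7 and the methyl group stays on nitrogen. H4-H9 forms, H4-C4 breaks and C9-H9 breaks. C4-C5 gains double-bond character, C7-C9 gains double-bond character, and C5-C7 drops to a single bond.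

From these structures one would expect the six atoms H4, C4, C5, C7, C9 and H9 to form a cycle in which six electrons shift in one motion. The forecaster reasoned that both carbon-hydrogen bonds would have to stretch considerably before the two hydrogens could begin to bond. It thought that this stretching would set the height of the barrier. The forecaster argued that the nitrogen lone pair and the methoxyphenyl group would lower that height somewhat. The forecaster concluded that H4-C4 would change first and that H4-H9 would form later along the path. The transition state should lie midway along the passage, and the whole change should run in a single stage.

To follow the path, two conventions are needed. Barriers are counted from the minimum at the reactant end of the path; unless something else is named they are given in electronic energy, in the gas phase, at B3LYP-D3(BJ)/def2-SVP. Charges are IAO charges and bond orders are Wiberg bond orders in the IAO basis.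

What is there to see in the molecule near the reactant end of the stretch? The three contacts around the leaving hydrogens are the ones to look at: H4 to H9, H4 to C4, and H9 to C9. At 5% of the stretch of the path in which the bonds change the electronic energy at B3LYP-D3(BJ)/def2-SVP in the gas phase is 22.0 kcal/mol above the minimum at the reactant end of the path, with H4-H9 at 1.66 Å (bond order 0.05), H4-C4 at 1.21 Å (0.84), C9-H9 at 1.19 Å (0.85).

Next comes the saddle point itself, and with it the question of where it lies. The transition state comes at 36% of the stretch of the path in which the bonds change. The blind forecast that the transition state would be central holds: judged by how far the bond changes have come, the transition state is central.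

How high is that saddle? The calculation gives a barrier of 46.0 kcal/mol in electronic energy above the minimum at the reactant end of the path at B3LYP-D3(BJ)/def2-SVP in the gas phase. Beside this stands a barrier of 48.1 kcal/mol in electronic energy above the minimum at the reactant end of the path at ωB97M-V/def2-TZVP//B3LYP-D3(BJ)/def2-SVP in the gas phase. On the height of the climb, the blind forecast of 42.0 kcal/mol for the barrier in electronic energy above the minimum at the reactant end of the path at B3LYP-D3(BJ)/def2-SVP in the gas phase came out 4.0 kcal/mol too low.

Where along the stretch does each of the three bonds at the leaving hydrogens reach its midway mark? For the two breaking bonds, H4-C4 is half changed at 36% of the stretch of the path in which the bonds change, and C9-H9 is half changed at 37% of that stretch. For the bond that forms, H4-H9 is half changed at 41% of that stretch. The breaking pair can be compared directly: along the path H4-C4 and C9-H9 change together, and at the transition state, H4-C4 and C9-H9 are about equally far along. Across the line between breaking and forming bonds, along the path C9-H9 and H4-H9 change together. Concerning the sequence, the blind forecast that H4-C4 would change before H4-H9 along the path does not hold: along the path H4-C4 and H4-H9 change together. With regard to the shape of the path, the forecast that the path would run in one stage holds: along the path the bonds change in one stage.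

Beyond the saddle, the same three contacts remain the ones to look at, now at the product end of the stretch. At 99% of the stretch of the path in which the bonds change the electronic energy at B3LYP-D3(BJ)/def2-SVP in the gas phase is 15.2 kcal/mol above the minimum at the reactant end of the path, with H4-H9 at 0.77 Å (bond order 0.93), H4-C4 at 2.16 Å (0.04), C9-H9 at 2.13 Å (0.05).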